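Bonds to make in `c1ccc([N+:5](=[CH2:1])[O-:7])cc1.COC[C:9]#[N:4]>>COC[C:9]1=[N:4][CH2:1][N:5](c2ccccc2)[O:7]1`: C1-N4 and O7-C9. Bonds that give up order as drawn: C1-N5, a double bond on the left, and N4-C9, a triple bond on the left. The step drawn here, read from left to right, is a 1,3-dipolar cycloaddition of a nitrone to a nitrile.

Start with the left-hand molecule, `[CH2:1]=[N+:5]([O-:7])c1ccccc1`. The nitrogen N5 carries a formal positive charge and three attachments: a phenyl ring, the methylene carbon C1 through a double bond, and O7 through a single bond. O7 bears the formal negative charge and has N5 as its one neighbour. C1 has two hydrogens and no substituent. The partner, `COC[C:9]#[N:4]`, is a short chain: a methoxy group on a methylene carbon, and that methylene carbon joined to C9 of the cyano group. N4 is the bare end of that group, bonded to C9 alone, and C9 has the methoxymethyl group as its one substituent.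

The pairing as drawn joins the methylene end of one molecule to the nitrogen end of the other: C1 takes N4, and O7 takes C9. C1-N5 drops to a single bond. N4-C9 is drawn as a double bond on the product side. No bond is drawn as broken. The new ring in `COC[C:9]1=[N:4][CH2:1][N:5](c2ccccc2)[O:7]1` is five-membered, closed by the C1-N4 and O7-C9 bonds, and runs C9, N4, C1, N5, O7. Both formal charges are gone from it: N5 is neutral and keeps its phenyl ring, C1 is a methylene between two nitrogens, and C9 carries the methoxymethyl group, O7 and the double bond to N4.

Geometries from B3LYP-D3(BJ)/def2-SVP; on them electronic energies in the gas phase, barriers from the separated molecules. From M06-2X/def2-TZVP to ωB97M-V/def2-TZVP this step's barrier goes from 9.1 kcal/mol to 8.2 kcal/mol: by -0.9 kcal/mol. Among the 49 steps of its class computed alike the median move is -1.3 kcal/mol; between -1.9 kcal/mol and -0.8 kcal/mol lie eight of ten: this step lies inside that span. For a next step of this class computed alike: add the class's median to the barrier at M06-2X/def2-TZVP and allow for 0.6 kcal/mol: in eight of ten or more of these steps the sum lay that near the barrier at ωB97M-V/def2-TZVP. This step's own sum, 7.8 kcal/mol, misses its barrier at ωB97M-V/def2-TZVP by 0.4 kcal/mol: within the allowance; with nothing added the two barriers lie 0.9 kcal/mol apart; this step is itself among the 49 steps counted.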